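Question: for the fragmentation `C/[C:9](=[N:5]/[NH:7]O)[CH2:3]C>>C[CH3:3].C[C-:9]=[N+:5]=[N:7]O`, how high is the barrier, how long are the changing bonds at the saddle point, and where on the path does the saddle point lie?

The forecaster thought at once of a retro-ene-like fragmentation. The structures show what must happen. In `C/[C:9](=[N:5]/[NH:7]O)[CH2:3]C` the hydrogen H7 sits on N7, which also carries the hydroxyl group. The bond N7-H7 breaks. The bond C3-H7 forms. The bond C3-C9 breaks. The products are ethane, `C[CH3:3]`, and the fragment `C[C-:9]=[N+:5]=[N:7]O`, drawn with a negative formal charge on C9 and a positive one on N5. The reacting atoms H7, N7, N5, C9 and C3 make a ring of five atoms.

The forecaster reasoned that a ring of this size would be an awkward frame for handing a hydrogen across, and that the barrier should therefore stand above that of the six-centre version. It reasoned further that the leaving ethyl group would bring no help, since C3 carries no substituent that could take up a radical or an anion. The forecaster mistakenly judged that the charge growing on C9 would spread only onto the neighbouring nitrogen; in the drawn fragment, resonance shares that negative charge with the far nitrogen, N7. The hydroxyl group on N7 was thought to ease the loss of H7, but the forecaster argued that this could not pay for cutting the carbon-carbon bond. From this it concluded that the climb would be a demanding one.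

For the geometry, the forecaster pictured the carbon-carbon bond as already stretched beyond its resting length at the saddle point. It expected H7 to lie between N7 and C3, still shared by both. The forecaster reasoned that the shared hydrogen should make the transition state central.

Now the calculation, geometry before energy. The carbon-carbon bond starts with C3-C9 measuring 1.51 Å at the reactant end of the path. The calculation gives C3-C9 measuring 2.25 Å at the transition state. On this length: the forecast of 2.20 Å for C3-C9 came out 0.05 Å too short, which counts as a hit.

The next bond to ask about is the new one to hydrogen. The calculation gives C3-H7 measuring 1.32 Å, to be set beside C3-H7 measuring 1.10 Å at the product end of the path. On this length: the blind forecast of 1.45 Å for C3-H7 at the transition state came out 0.13 Å too long, which counts as a hit. The donor bond, for its part, goes from N7-H7 measuring 1.03 Å at the reactant end of the path to N7-H7 measuring 1.35 Å at the transition state.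

How far have the bonds come in electronic terms? For what follows, bond orders are Wiberg bond orders in the IAO basis and charges are IAO charges, at B3LYP-D3(BJ)/def2-SVP. The calculation gives a C3-H7 bond order of 0.51 at the transition state and an N7-H7 bond order of 0.41. Of the hydrogen's two bonds it can be said that N7-H7 and C3-H7 are about equally far along at the transition state. For the carbon-carbon bond, C3-C9 has covered 64% of the way to its product bond order at the transition state. The nitrogen-nitrogen link shows an N7-N5 bond order of 1.25. Over the whole ring, on average the three forming and breaking bonds stand at 57% of their change in bond order, and the calculation finds a synchronicity of 0.94 at the transition state. As for the course of the path, the path has a single stage. On the place of the saddle point: the blind forecast that the transition state would be central holds: the transition state is central.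

The charges tell where the electrons go on the way up. On the departing carbon the calculation gives -0.26 e on C3 at the reactant end of the path and then -0.38 e on C3 at the transition state. The migrating hydrogen carries 0.23 e on H7 at the reactant end of the path and then 0.17 e on H7 at the transition state.

What remains is the energy. By convention, the level is ωB97M-V/def2-TZVP//B3LYP-D3(BJ)/def2-SVP in the gas phase and the energies are given in electronic energy, unless something else is named; a barrier is counted from the minimum at the reactant end of the path. Between the two ends the calculation gives a 42.6 kcal/mol reaction energy in electronic energy between the minima at the two ends of the path at ωB97M-V/def2-TZVP//B3LYP-D3(BJ)/def2-SVP in the gas phase. Two other functionals were applied to the same structures. One gives a barrier in electronic energy above the minimum at the reactant end of the path at B3LYP-D3(BJ)/def2-SVP in the gas phase that comes to 79.1 kcal/mol. Another gives a barrier in electronic energy above the minimum at the reactant end of the path at M06-2X/def2-TZVP//B3LYP-D3(BJ)/def2-SVP in the gas phase that comes to 86.4 kcal/mol. The reference calculation gives a barrier in electronic energy above the minimum at the reactant end of the path at ωB97M-V/def2-TZVP//B3LYP-D3(BJ)/def2-SVP in the gas phase that comes to 85.7 kcal/mol. On the barrier: the blind forecast of 52.0 kcal/mol for the barrier in electronic energy above the minimum at the reactant end of the path at ωB97M-V/def2-TZVP//B3LYP-D3(BJ)/def2-SVP in the gas phase came out 33.7 kcal/mol too low.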